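To begin with, the groups at the reacting atoms, read straight off the drawing: `c1cc[c:6]2[c:5](c1)[C@@H:1](c1ccncc1)[CH2:9]2>>c1cc[c:6](=[CH2:9])/[c:5](=[CH:1]/c2ccncc2)c1`. On the left stands `c1cc[c:5]2[c:6](c1)[CH2:9][C@@H:1]2c1ccncc1`, a benzene ring fused to a four-membered ring. Going round the small ring: C1 to C5, C5 to C6, C6 to C9, C9 back to C1. C1 carries one hydrogen and a pyridine ring, attached through the carbon opposite the ring nitrogen, and it is the one stereocentre of the molecule. C9 is a plain methylene with two hydrogens. C5 and C6 are the two fusion carbons of the benzene ring, and neither has a substituent of its own. C5 is the fusion carbon bonded to the substituted C1, and C6 is the one bonded to the methylene C9. The other four benzene carbons carry hydrogen and nothing else. On the right stands `C=c1cccc/c1=C\c1ccncc1`, an isomer of the left-hand molecule: one molecule goes in, one comes out.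

As drawn, from left to right, this step is an electrocyclic ring opening of a cyclobutene.

Now the bookkeeping, bond by bond. C9-C1 breaks, and it is the one bond that breaks; no new bond forms in this step. The small ring is gone from the product. C9-C6 rises to a double bond, and C9 is then a methylene end on C6. C5-C1 rises to a double bond as well, in the same step. C1 then has three neighbours: C5, its hydrogen and the pyridine ring. The stereocentre is lost with that. C5-C6 drops to a single bond. The six-membered ring that held C5 and C6 is drawn in the product with a double bond leaving the ring at each of these two adjacent carbons, and its other four carbons carry two double bonds between them. The pyridine ring is drawn the same on both sides and stays attached to C1.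

Counted from the minimum at the reactant end of the path, the energies are electronic, at B3LYP-D3(BJ)/def2-SVP in the gas phase; how far a bond has come is measured by the share made of its change in Wiberg bond order from end to end of the path. The barrier comes to 33.3 kcal/mol, the reaction energy to +12.0 kcal/mol. The saddle point in numbers: C9-C1 2.30 Å (bond order 0.54). The 210 steps of its class, computed alike, have a median of 45% for how far the breaking bond has come at the saddle point, and eight of ten lie between 41% and 49%; here it is 51%: this step lies over the upper end of that span. Cut in two at their median reaction energy, -9.5 kcal/mol, these steps part so: the more downhill half has its saddle points at a median of 46%, the other half at 43%: 3 points apart, the more downhill half the further along, but step by step no tie bears it out (a correlation of +0.08 between reaction energy and progress): in this class the two halves do not part clearly; this step is of the less downhill half. Three classes computed alike, in the order of their median reaction energies, each with that median and with the median of how far the bonds have come at its saddle points: a Diels-Alder reaction, 3,848 steps: -34.9 kcal/mol, 35%; a 1,3-dipolar cycloaddition of a nitrone to an alkene, 415 steps: -20.9 kcal/mol, 39%; this step's class, 210 steps: -9.5 kcal/mol, 45%. On a next step of this step's class allow for 4 points to either side of the class's median: eight of ten or more of its steps lie within that.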